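Start with the groups around the reacting atoms in `C[C@@:7]1(c2ccc(Cl)cc2)[CH:2]=[CH:4][CH2:6][S:8]1(=O)=O>>C/[C:7](c1ccc(Cl)cc1)=[CH:2]\[CH:4]=[CH2:6].O=[S:8]=O`. As drawn, from left to right, this step is a cheletropic loss of sulfur dioxide from a 3-sulfolene to a diene. What do you see on the left? Four carbons and one sulfur make up a five-membered ring. S8 carries two oxygens, each drawn with a double bond, and it is bonded to two ring carbons. Which two? C7 and C6. C7 bears a methyl group and a para-chlorophenyl group, its remaining bond runs to C2, and it is drawn as a stereocentre. C6 is a methylene carbon bonded to C4. C2 and C4 each carry one hydrogen and share the double bond of the ring.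

What stands on the right? You find two separate molecules. One is sulfur dioxide, `O=[S:8]=O`, where S8 is bonded to its two oxygens and to no carbon. The other is the open-chain diene `[CH2:6]=[CH:4]/[CH:2]=[C:7](\C)c1ccc(Cl)cc1`, with the carbon chain running C7, C2, C4, C6. C6 is its unsubstituted methylene end, and C7, at the other end, carries the methyl and para-chlorophenyl groups. The stereocentre drawn at C7 is gone.

Which bonds are lost? C7-S8 breaks, and C6-S8 breaks. Which bonds are new? You will find no new link between atoms that were apart, but the carbon chain is rewritten. C7-C2 rises to a double bond, and C4-C6 rises to a double bond. C2-C4 drops to a single bond.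

The geometries come from B3LYP-D3(BJ)/def2-SVP and stay the same at both levels; each reaction energy is taken between the separate, relaxed molecules of the two sides; the comparison is of electronic energies in the gas phase. This step's reaction energy reads -4.7 kcal/mol at B3LYP/def2-SVP and 6.1 kcal/mol at B3LYP-D3(BJ)/def2-SVP, a shift of +10.8 kcal/mol; so the reaction energy changes sign with the level. Over 493 counted steps of this class, the shift has its median at +7.6 kcal/mol; +6.3 kcal/mol to +10.1 kcal/mol holds eight of ten; this step, one of those counted, lies over that span. With a further step of this class in hand, its reaction energy at B3LYP/def2-SVP plus 7.6 kcal/mol stands for the one at B3LYP-D3(BJ)/def2-SVP; 2.5 kcal/mol is the margin, as far as that span reaches from the median; what the margin covers is the shift's spread among the counted steps, not the error of either level. Applied to this step, the rule turns -4.7 kcal/mol into 2.9 kcal/mol (plus 7.6 kcal/mol); at B3LYP-D3(BJ)/def2-SVP the calculation gives 6.1 kcal/mol, 3.2 kcal/mol away, outside the margin. On the same geometries the more reliable ωB97M-V/def2-TZVP gives this step a reaction energy of +14.3 kcal/mol.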